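In `C[C:9]([CH:8]=[CH2:4])=[CH2:2].CN(C)C(=O)C[CH:1]=[O:7]>>CN(C)C(=O)C[C@H:1]1[CH2:4][CH:8]=[C:9](C)[CH2:2][O:7]1` two bonds have to be made, C4-C1 and C2-O7, and no bond is drawn as breaking outright. The rest of the change lies in bond orders. C1-O7 drops to a single bond. C4-C8 and C9-C2 each drop to a single bond, and C8-C9 rises to a double bond.

As drawn, from left to right, this step is a hetero-Diels-Alder reaction of a diene with a heterodienophile.

What does the drawn product look like? C1, C4, C8, C9, C2 and O7 make up a ring of six atoms. C1 carries the side chain that ends in the dimethylamide group, and C9 keeps its methyl group.

Where do the structures come from? The saddle point and the minima on both sides were optimised at B3LYP-D3(BJ)/def2-SVP in gas phase. The transition state is endo, and its reacting atoms form a ring of six atoms. Every other level here is a single point on those same structures.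

How high is the barrier at the level of the geometry? Unless something else is named, an energy here is an electronic energy at B3LYP-D3(BJ)/def2-SVP in the gas phase and a barrier is counted from the separated molecules. In the calculation, the step has a barrier of 20.4 kcal/mol in electronic energy above the separated molecules at B3LYP-D3(BJ)/def2-SVP in the gas phase.

What do the other levels give for that saddle point? The first single point yields a barrier of 27.6 kcal/mol in electronic energy above the separated molecules at B3LYP/6-31G(d)//B3LYP-D3(BJ)/def2-SVP in the gas phase. The second yields a barrier of 24.5 kcal/mol in electronic energy above the separated molecules at B3LYP-D3(BJ)/def2-TZVP//B3LYP-D3(BJ)/def2-SVP in the gas phase. The third yields a barrier of 23.6 kcal/mol in electronic energy above the separated molecules at ωB97X-D/def2-SVP//B3LYP-D3(BJ)/def2-SVP in the gas phase.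

And how do the two sides of the step compare at each level? The level of the geometry gives a -29.0 kcal/mol reaction energy in electronic energy between the separate, relaxed molecules of the two sides at B3LYP-D3(BJ)/def2-SVP in the gas phase. The first single point gives a -22.6 kcal/mol reaction energy in electronic energy between the separate, relaxed molecules of the two sides at B3LYP/6-31G(d)//B3LYP-D3(BJ)/def2-SVP in the gas phase. The second gives a -21.7 kcal/mol reaction energy in electronic energy between the separate, relaxed molecules of the two sides at B3LYP-D3(BJ)/def2-TZVP//B3LYP-D3(BJ)/def2-SVP in the gas phase. The third gives a -34.7 kcal/mol reaction energy in electronic energy between the separate, relaxed molecules of the two sides at ωB97X-D/def2-SVP//B3LYP-D3(BJ)/def2-SVP in the gas phase.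

How far does each barrier stand from the one at the level of the geometry? In electronic energy in the gas phase, the change from B3LYP-D3(BJ)/def2-SVP to B3LYP/6-31G(d)//B3LYP-D3(BJ)/def2-SVP raises the barrier, counted from the separated molecules, by 7.2 kcal/mol. For the second single point, in electronic energy in the gas phase, the change from B3LYP-D3(BJ)/def2-SVP to B3LYP-D3(BJ)/def2-TZVP//B3LYP-D3(BJ)/def2-SVP raises the barrier, counted from the separated molecules, by 4.1 kcal/mol. For the third, in electronic energy in the gas phase, the change from B3LYP-D3(BJ)/def2-SVP to ωB97X-D/def2-SVP//B3LYP-D3(BJ)/def2-SVP raises the barrier, counted from the separated molecules, by 3.2 kcal/mol. Outside that comparison, ωB97M-V/def2-TZVP, which benchmarks usually find more accurate, gives this step a barrier of 26.5 kcal/mol and a reaction energy of -29.3 kcal/mol on the same geometries.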